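`O=C1CC[N+:5](=[CH2:2])[N-:9]1.CCC[C:8]#[C:4]C`

Two bonds have to be made in this step, C2-C4 and N9-C8, and the drawing to read them from is `O=C1CC[N+:5](=[CH2:2])[N-:9]1.CCC[C:8]#[C:4]C>>CCC[C:8]1=[C:4](C)[CH2:2][N:5]2CCC(=O)[N:9]21`. The step drawn here, read from left to right, is a 1,3-dipolar cycloaddition of an azomethine imine to an alkyne. I start with the left-hand ring, `O=C1CC[N+:5](=[CH2:2])[N-:9]1`. It has five ring atoms: a carbonyl carbon, two methylene carbons and two nitrogens. N5 carries the plus charge and a double bond out of the ring to the methylene end C2. N9, its neighbour, carries the minus charge and is bonded to the carbonyl carbon. The partner is `CCC[C:8]#[C:4]C`, an alkyne with a methyl group on C4 and a propyl chain on C8.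

The drawing pairs the ends in one way: C2 goes to the methyl-bearing C4, and N9 goes to the propyl-bearing C8. C2-N5 drops to a single bond in the same step, and C4-C8, drawn triple on the left, is drawn double on the right. N5 and N9 carry no formal charge on the right. The product, `CCCC1=C(C)CN2CCC(=O)N12`, has two five-membered rings sharing a nitrogen-nitrogen bond.

What I want from the calculation is plain: the height of the climb, its place on the path, and the order in which the new bonds form. A word on the numbers: energies are given in electronic energy at B3LYP-D3(BJ)/def2-SVP in the gas phase and a barrier is counted from the complex of the two partners, unless something else is named. Bond orders are Wiberg bond orders in the IAO basis.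

The atoms to watch are C2 and C4, then N9 and C8: once 25% of the stretch of the path in which the bonds change lies behind, the electronic energy at B3LYP-D3(BJ)/def2-SVP in the gas phase has come to 14.6 kcal/mol above the complex of the two partners; C2-C4 measures 2.25 Å (bond order 0.25), N9-C8 measures 2.49 Å (0.15).

How high is the climb? The calculation gives a barrier of 15.4 kcal/mol above the complex of the two partners, in electronic energy at B3LYP-D3(BJ)/def2-SVP in the gas phase. Beside it stands a barrier of 18.3 kcal/mol above the complex of the two partners, in electronic energy at ωB97M-V/def2-TZVP//B3LYP-D3(BJ)/def2-SVP in the gas phase.

Where does the transition state lie? The transition state comes at 33% of the stretch of the path in which the bonds change. Judged by how far the bond changes have come at the transition state, 28% on average (under 40% early, over 60% late), the transition state is early; the per cent of the stretch says where it lies on the way, which is another measure.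

Do C2-C4 and N9-C8 form together or one after the other? Along the path N9-C8 lags behind C2-C4. C2-C4 is half changed at 40% of the stretch of the path in which the bonds change; N9-C8 is half changed at 62% of that stretch. The path runs in one stage.

Now look again at C2 and C4, then N9 and C8: once 76% of the stretch of the path in which the bonds change lies behind, the electronic energy at B3LYP-D3(BJ)/def2-SVP in the gas phase has come to 12.6 kcal/mol below the complex of the two partners; C2-C4 measures 1.56 Å (bond order 0.93), N9-C8 measures 1.88 Å (0.70).

From the point at 76% of that stretch the energy has 37.8 kcal/mol yet to fall to the minimum at the product end of the path. For the step as drawn, the calculation arrives at a reaction energy of -50.4 kcal/mol between the minima at the two ends of the path, in electronic energy at B3LYP-D3(BJ)/def2-SVP in the gas phase.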